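`C/[N:5]=[N+:6](\C)[N-:3]C.O=[N+]([O-])[CH:9]=[CH2:1]>>C[N:5]1[N:6](C)[N:3](C)[C@@H:9]([N+](=O)[O-])[CH2:1]1`

`C/[N:5]=[N+:6](\C)[N-:3]C(=O)C(F)(F)F.O=[N+]([O-])[CH:9]=[CH2:1]>>C[N:5]1[N:6](C)[N:3](C(=O)C(F)(F)F)[C@H:9]([N+](=O)[O-])[CH2:1]1`

Each of the two reactions drawn here, read from left to right, is a 1,3-dipolar cycloaddition of an azimine to an alkene.

Same in both: the alkene, a two-carbon unit with a nitro group on C9 and C1 as its bare methylene end. Also the same is the azimine's chain of three nitrogens. N5 is a terminal nitrogen with a methyl group, double-bonded to N6. N6 is the middle atom, with its own methyl group and the formal plus charge. N3 is the other terminal nitrogen, with the formal minus charge.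

The bond changes are shared as well. In the methyl member and the trifluoroacetyl member alike, two bonds form, N5-C1 and N3-C9, and these link the two ends of the azimine to the two alkene carbons. No bond breaks outright. C1-C9 drops to a single bond, and so does N5-N6.

The one change is the group on N3. The methyl member has a methyl group there. The trifluoroacetyl member has a trifluoroacetyl group, attached through its carbonyl carbon, and that carbonyl carbon also carries a trifluoromethyl group. Either way, the varied group stands directly on a reacting atom, one that takes a new bond.

Each product is a saturated five-membered ring, running N5, N6, N3, C9, C1, with three nitrogens in a row and no formal charge left on any of them. C9 is now a stereocentre, with its hydrogen and nitro group.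

The level and the medium stay the same throughout: B3LYP-D3(BJ)/def2-SVP, in the gas phase; the two barriers have the same kind of zero: the separated molecules; which barrier is the lower is said only for gaps over 1.0 kcal/mol; both kinds of energy are computed on one set of geometries, optimised at B3LYP-D3(BJ)/def2-SVP, with the harmonic frequencies from there; the free energies are for 298.15 K, each molecule taken as an ideal gas at 1 atm; from two separated molecules a barrier in free energy also counts the free motion that is lost when the two move as one at the saddle point, which the electronic energy leaves out. The members are compared by their exo transition states, and the endo ones are left out.

The methyl member's barrier stands at 5.2 kcal/mol and the trifluoroacetyl member's at 6.3 kcal/mol in electronic energy: the two lie 1.1 kcal/mol apart, and the methyl member has the lower barrier.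

In free energy the barrier is 19.9 kcal/mol for the methyl member and 21.6 kcal/mol for the trifluoroacetyl member: the two lie 1.7 kcal/mol apart, and the methyl member has the lower barrier.

The methyl member's barrier moves by +14.7 kcal/mol from electronic energy to free energy, the trifluoroacetyl member's by +15.3 kcal/mol; the gap, the trifluoroacetyl member's barrier less the methyl member's, goes from +1.1 kcal/mol to +1.7 kcal/mol: a move of 0.6 kcal/mol.

Taking the counted pairs of the class together, 192 pairs of 165 reactions, by size, the median move is 15.6 kcal/mol for a barrier and 0.5 kcal/mol for a gap, and eight gaps of ten move by 0.9 kcal/mol or less; the order that is called in electronic energy, in 120 pairs, stands in free energy in 101, is turned round in none and is too close to call in 19; this pair is among those counted.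

If a further pair of this class is in question, the gap in electronic energy carries over to free energy as it is, within 0.9 kcal/mol in eight cases of ten; a barrier by itself moves by 15.6 kcal/mol in the median, at least twice as far as a gap (0.5 kcal/mol); these numbers are on the change of the kind of energy alone, not on how true the harmonic treatment is.

With 0.6 kcal/mol, the move of this pair's gap lies within the allowance of 0.9 kcal/mol; the order of the two holds, with the methyl member the lower in electronic energy as in free energy.

How often such an estimate holds was counted on some computed cases of the class; for further cases it may hold less often.

Outside that comparison, on the same geometries, the more reliable ωB97M-V/def2-TZVP gives electronic barriers of 11.2 kcal/mol for the methyl member and 13.6 kcal/mol for the trifluoroacetyl member.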